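What happens to the bonds in the step `CC(=O)[CH:8]=[N+:9]=[N-:6].C[C:3](C)=[N:5]CC#N>>CC(=O)[C@@H:8]1[N:9]=[N:6][N:5](CC#N)[C:3]1(C)C`, and how high is its barrier? Partner A is `CC(=O)[CH:8]=[N+:9]=[N-:6]`, which bears N6, C8 and N9, and partner B is `C[C:3](C)=[N:5]CC#N`, which bears C3 and N5. The frontier orbitals open the answer: partner A brings the HOMO of partner A at -6.9 eV at B3LYP-D3(BJ)/def2-SVP and the LUMO of partner A at -2.2 eV at B3LYP-D3(BJ)/def2-SVP. Partner B brings the HOMO of partner B at -7.1 eV at B3LYP-D3(BJ)/def2-SVP and the LUMO of partner B at -0.6 eV at B3LYP-D3(BJ)/def2-SVP. Which partner gives electrons to the other? The gap from the HOMO of partner B to the LUMO of partner A at B3LYP-D3(BJ)/def2-SVP, 4.9 eV, is smaller than the gap from the HOMO of partner A to the LUMO of partner B at B3LYP-D3(BJ)/def2-SVP, 6.3 eV.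

As drawn, from left to right, this step is a 1,3-dipolar cycloaddition of a diazo compound to an imine.

Now the structures. C8 carries one hydrogen and a carbonyl group, and N6 is the terminal atom of the chain C8, N9, N6. C3 carries two methyl groups, and N5 carries a methylene group with the cyano group on it. C8-C3 and N6-N5 are the new bonds, and they close a ring of five atoms: C8, N9, N6, N5 and C3. In the product, C8-N9 drops to a single bond, and so does C3-N5. Two questions are open. Does the path pass through an intermediate, or do all these bonds change in one stage? How far has each new bond come at the saddle point?

Along the path the bonds change in one stage, and the optimised saddle point has a single imaginary frequency of 451i cm-1. At the transition state the carbonyl group on C8 is s-trans. The two new bonds show lengths of 2.08 Å for C8-C3 and 2.06 Å for N6-N5 at the transition state. To gauge their progress, note that bond orders are Wiberg bond orders in the IAO basis and charges are IAO charges, at B3LYP-D3(BJ)/def2-SVP. C8-C3 has made 49% of its change in bond order at the transition state, and N6-N5 has made 34% of its change in bond order. Among the bonds of the two partners, the same structure has C8-N9 with a bond order of 1.14, C3-N5 with a bond order of 1.40 and N9-N6 with a bond order of 2.30. Where on the path does this structure lie? The saddle point is central.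

How high is the climb to this point? Barriers are counted from the complex of the two partners; unless something else is named they are given in electronic energy, in the gas phase, at ωB97M-V/def2-TZVP//B3LYP-D3(BJ)/def2-SVP. The calculation puts the step at a barrier of 32.1 kcal/mol in electronic energy above the complex of the two partners at ωB97M-V/def2-TZVP//B3LYP-D3(BJ)/def2-SVP in the gas phase. What does it cost to bend each partner into shape? The electronic distortion energy of partner B at B3LYP-D3(BJ)/def2-SVP in the gas phase, 16.1 kcal/mol, is smaller than that of partner A, 30.6 kcal/mol. Against these two costs stands an electronic interaction energy of -28.6 kcal/mol between the two distorted partners at the transition state at B3LYP-D3(BJ)/def2-SVP in the gas phase. Where does the step end? The path closes with a -10.4 kcal/mol reaction energy in electronic energy between the minima at the two ends of the path at ωB97M-V/def2-TZVP//B3LYP-D3(BJ)/def2-SVP in the gas phase.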